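Both reactions use the same aldehyde, `COC(C=O)OC`, and the same furan ring, and in both the carbonyl group of the aldehyde adds across that ring. Written out for the methoxy member, the reaction is `CO[c:3]1o[cH:4][cH:9][cH:2]1.COC(OC)[CH:8]=[O:1]>>COC(OC)[C@H:8]1[C@H:4]2O[C@:3](OC)([CH:2]=[CH:9]2)[O:1]1`. Two bonds form: C4-C8, from the ring carbon C4 to the carbonyl carbon, and C3-O1, from the ring carbon C3 to the carbonyl oxygen.

The one change sits on C3: the furan is `CO[c:3]1[cH:2][cH:9][cH:4]o1` in the methoxy member and `Br[c:3]1[cH:2][cH:9][cH:4]o1` in the bromo member. C3 takes on a new bond, and the group stands directly on it. C4, the other ring carbon that bonds, is joined to C3 through the ring oxygen.

Three things are open. How high is the barrier with each group? What does the bond on C3 look like at the transition state? And does the bond at C4 feel the change at all?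

Now the energies: here the level is ωB97M-V/def2-TZVP//B3LYP-D3(BJ)/def2-SVP in the gas phase, energies are told in electronic energy and a barrier is measured from the separated molecules, save where something else is named. Each member's transition state is the exo one; the endo paths are not compared here. In the calculation, from the methoxy member to the bromo member the barrier in electronic energy above the separated molecules at ωB97M-V/def2-TZVP//B3LYP-D3(BJ)/def2-SVP in the gas phase goes up by 9.8 kcal/mol, from 10.6 kcal/mol to 20.4 kcal/mol.

Next come the two transition states, and for them by bond order is meant the Wiberg bond order in the IAO basis, by charge the IAO charge, at B3LYP-D3(BJ)/def2-SVP. The group stands on C3. The next bond to look at is C3-O1. How long is it in each member? In the optimised structures, C3-O1 at the transition state of the methoxy member, 2.22 Å, is longer than that bond at the transition state of the bromo member, 2.08 Å. What charge do its two ends carry at that point? The charge on C3 at the transition state of the bromo member, 0.21 e, is more negative than that at the transition state of the methoxy member, 0.48 e, and the charge on O1 at the transition state of the bromo member, -0.50 e, is more positive than that at the transition state of the methoxy member, -0.56 e.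

Then the other new bond, C4-C8, and its two carbons. The two members are about the same in the C4-C8 distance, the charge on C4 and the charge on C8, all at the transition state. Which of the two new bonds has come further in each member? At the transition state of the methoxy member, C3-O1 is less advanced than C4-C8, and C4-C8 is further along than C3-O1 at the transition state of the bromo member. Where along the path does each transition state stand? On the computed path, the transition state is central in both members.

The step ends in the bridged products `COC(OC)[C@@H]1O[C@@]2(OC)C=C[C@@H]1O2` and `COC(OC)[C@@H]1O[C@@]2(Br)C=C[C@@H]1O2`. Where does each member end up in energy? The reaction energy in electronic energy between the separate, relaxed molecules of the two sides at ωB97M-V/def2-TZVP//B3LYP-D3(BJ)/def2-SVP in the gas phase for the methoxy member, -11.2 kcal/mol, is lower than that for the bromo member, -5.0 kcal/mol.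

And the C3-O1 distance at the transition state: how does it go with the barrier in this pair?

In this pair the lower barrier in electronic energy above the separated molecules at ωB97M-V/def2-TZVP//B3LYP-D3(BJ)/def2-SVP in the gas phase goes with the longer C3-O1 distance at the transition state.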